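`CO[C:5]1=[C:8]([Si](C)(C)C)[CH2:1][S:9](=O)(=O)[CH2:4]1>>CO[C:5]([C:8]([Si](C)(C)C)=[CH2:1])=[CH2:4].O=[S:9]=O`

`CO[C:5]1=[C:8](F)[CH2:1][S:9](=O)(=O)[CH2:4]1>>CO[C:5]([C:8](F)=[CH2:1])=[CH2:4].O=[S:9]=O`

As drawn, from left to right, either reaction is a cheletropic loss of sulfur dioxide from a 3-sulfolene to a diene.

Common to both reactions is a five-membered ring of one sulfur atom and four carbon atoms. The sulfur atom S9 carries two oxygen atoms and is bonded to the methylene carbons C1 and C4. C1 is bonded to C8, C4 is bonded to C5, and C5 and C8 share the ring's double bond. C5 carries a methoxy group in both reactants. Two bonds break, C1-S9 and C4-S9, so S9 leaves the ring with its two oxygen atoms, and neither reaction as drawn joins two atoms that were apart. C1-C8 rises to a double bond, C5-C4 rises to a double bond, and C8-C5 drops to a single bond. The one group that is changed stands on C8: the trimethylsilyl member has a trimethylsilyl group there, bonded through its silicon atom, and the fluoro member has a fluorine atom. C8 holds neither of the breaking bonds; it stands next to C1, which loses its bond to S9. The products of each reaction are sulfur dioxide and an open-chain diene with methylene ends at C1 and C4, the methoxy group on C5 and, on C8, the group of its member.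

Each structure is the one optimised at B3LYP-D3(BJ)/def2-SVP, whatever the level of its energy; the barriers are told in electronic energy, in the gas phase; the zero of both barriers is the reactant at its lowest located minimum; gaps of 1.0 kcal/mol or less are left uncalled.

For the trimethylsilyl member the barrier at B3LYP-D3(BJ)/def2-SVP is 16.4 kcal/mol, for the fluoro member it is 19.5 kcal/mol; the trimethylsilyl member's is the lower by 3.1 kcal/mol.

At ωB97M-V/def2-TZVP the calculation gives 30.6 kcal/mol for the trimethylsilyl member and 32.4 kcal/mol for the fluoro member; between the two lies a gap of 1.8 kcal/mol, the trimethylsilyl member being the lower.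

Set against B3LYP-D3(BJ)/def2-SVP, ωB97M-V/def2-TZVP moves the trimethylsilyl member's barrier by +14.2 kcal/mol and the fluoro member's by +12.9 kcal/mol; the fluoro member's barrier less the trimethylsilyl member's makes a gap of +3.1 kcal/mol before the change and of +1.8 kcal/mol after, a move of 1.3 kcal/mol.

Taking the counted pairs of the class together, 397 pairs of 293 reactions, by size, the median move is 13.9 kcal/mol for a barrier and 0.6 kcal/mol for a gap, and eight gaps of ten move by 1.1 kcal/mol or less; the order that is called at B3LYP-D3(BJ)/def2-SVP, in 225 pairs, stands at ωB97M-V/def2-TZVP in 188, is turned round in none and is too close to call in 37; this pair is one of those counted.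

Should a further pair of this class come up, the gap at B3LYP-D3(BJ)/def2-SVP carries over to ωB97M-V/def2-TZVP as it is, within 1.1 kcal/mol in eight cases of ten; the barriers themselves move at least twice as far: 13.9 kcal/mol in the median against 0.6 kcal/mol; these numbers are on the change of level alone, not on how true either level is.

This pair's own move of the gap, 1.3 kcal/mol, lies beyond the 1.1 kcal/mol of eight in ten; the pair's order holds: the trimethylsilyl member has the lower barrier at B3LYP-D3(BJ)/def2-SVP and at ωB97M-V/def2-TZVP.

How often such an estimate holds was counted on some computed cases of the class; for further cases it may hold less often.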